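`COc1ccc([C:3](=[O:9])[Si:5](C)(C)C)cc1`

C3 sits between a para-methoxyphenyl ring, a doubly bonded O9 and the silicon Si5, which bears three methyl groups; O9 has no other neighbour. The reaction as drawn is `COc1ccc([C:3](=[O:9])[Si:5](C)(C)C)cc1>>COc1ccc([C:3][O:9][Si:5](C)(C)C)cc1`. Si5-O9 forms and Si5-C3 breaks, while C3-O9 drops to a single bond. On the right-hand side C3 keeps two neighbours, the ring and O9. As drawn, from left to right, this step is a 1,2-shift of silicon from carbon to oxygen in an acylsilane.

From the structures one would expect a costly exchange: the gain from trading a silicon-carbon bond for a silicon-oxygen bond should be spent on turning a carbonyl into a carbene. The forecaster reasoned that the product should lie well above the reactant, and that the transition state should therefore lie late. The forecaster pictured silicon bridging C3 and O9. In such a bridge the two bonds should change hand in hand, and the path should run as one smooth stage over a single saddle. The forecaster judged that the oxygen lone pair and the ring would stabilise the carbene, and that this would offset part of the cost and bring the barrier a bit below that of an unstabilised case.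

The level is B3LYP-D3(BJ)/def2-SVP in the gas phase and the energies are given in electronic energy, unless something else is named; a barrier is counted from the minimum at the reactant end of the path. Moreover, by bond order is meant the Wiberg bond order in the IAO basis. For Si5 and its partners O9 and C3, 25% into the stretch of the path in which the bonds change, the electronic energy at B3LYP-D3(BJ)/def2-SVP in the gas phase stands at 33.8 kcal/mol above the minimum at the reactant end of the path; Si5-O9 is 1.92 Å long (bond order 0.35), Si5-C3 is 1.99 Å long (0.58).

Where does the transition state lie on this stretch? The transition state comes at 33% of the stretch of the path in which the bonds change. The calculation gives a barrier in electronic energy above the minimum at the reactant end of the path at ωB97M-V/def2-TZVP//B3LYP-D3(BJ)/def2-SVP in the gas phase that comes to 27.4 kcal/mol. The computed path itself has a barrier in electronic energy above the minimum at the reactant end of the path at B3LYP-D3(BJ)/def2-SVP in the gas phase that comes to 34.1 kcal/mol. The blind forecast of 29.0 kcal/mol for the barrier in electronic energy above the minimum at the reactant end of the path at B3LYP-D3(BJ)/def2-SVP in the gas phase was 5.1 kcal/mol too low.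

On the position of this saddle, the blind forecast that the transition state would be late does not hold: the two forming and breaking bonds have made 51% of their change in bond order at the transition state, on average: by that measure (under 40% early, over 60% late) it is central; where it lies on the way, in per cent of the stretch, is another measure.

Do the two bonds change together along the path? The blind forecast that the two bonds would change together along the path has the numbers leaning against it: they put Si5-O9 ahead, though not by enough on every measure for a firm call. Si5-O9 is half changed at 27% of the stretch of the path in which the bonds change; Si5-C3 is half changed at 38% of that stretch. As for the shape of the path, the blind forecast that the path would run in one stage holds: along the path the bonds change in one stage.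

Then, for Si5 and its partners O9 and C3, 76% into the stretch of the path in which the bonds change, the electronic energy at B3LYP-D3(BJ)/def2-SVP in the gas phase stands at 31.1 kcal/mol above the minimum at the reactant end of the path; Si5-O9 is 1.76 Å long (bond order 0.61), Si5-C3 is 2.35 Å long (0.15). At 76% of that stretch the path is not yet at its end: the energy there lies 3.5 kcal/mol above the minimum at the product end of the path. For the whole step the calculation finds a reaction energy in electronic energy between the minima at the two ends of the path at B3LYP-D3(BJ)/def2-SVP in the gas phase that comes to 27.6 kcal/mol.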